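`[CH:2]#[N+:9][CH2-:8].C[Si](C)(C)C[C:5]#[CH:3]>>C[Si](C)(C)C[C:5]1=[CH:3][CH:2]=[N:9][CH2:8]1`

`[CH:2]#[N+:9][CH2-:8].COC[C:5]#[CH:3]>>COC[C:5]1=[CH:3][CH:2]=[N:9][CH2:8]1`

The two reactions shown share their class: either one, taken from left to right as drawn, is a 1,3-dipolar cycloaddition of a nitrile ylide to an alkyne.

The single change between the two structures is the group on C5: a (trimethylsilyl)methyl group in the (trimethylsilyl)methyl member, a methoxymethyl group in the methoxymethyl member. Each group is attached through a methylene carbon; that carbon bears a silicon atom with three methyl groups in the (trimethylsilyl)methyl member, and an oxygen atom with one methyl group in the methoxymethyl member. On the left-hand side of each reaction stand two molecules: the nitrile ylide, with C2 triply bonded to N9, a positive charge on N9 and a negative charge on C8, and a terminal alkyne with its triple bond between C3 and C5. The right-hand side holds one neutral molecule, with a five-membered ring of C5, C3, C2, N9 and C8. Two bonds are new there, C2-C3 and C8-C5, and they close the ring. Neither triple bond remains: C3-C5 is a double bond on the right-hand side, and the link between C2 and N9 is a double bond as well. On each side the group sits directly on an atom whose bonds change: C5, the alkyne carbon on the left-hand side and, on the right-hand side, the ring carbon that carries the new bond to C8.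

The four reaction energies are computed at B3LYP-D3(BJ)/def2-SVP for the gas phase; the same structures, optimised at B3LYP-D3(BJ)/def2-SVP, are used for both kinds of energy, and the harmonic frequencies come from that level; both reaction energies are defined alike: the difference between the separate, relaxed molecules of the two sides, with the left-hand side subtracted; two reaction energies within 1.0 kcal/mol of each other are too close to call; otherwise the more negative one is named as the lower; free energy is meant at 298.15 K, with each molecule as an ideal gas at 1 atm; two molecules end as one in both reactions: translation and rotation are given up for vibration, a loss of entropy that the free energy counts and the electronic energy does not.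

The (trimethylsilyl)methyl member has a reaction energy of -92.1 kcal/mol in electronic energy, the methoxymethyl member one of -94.3 kcal/mol; the two differ by 2.2 kcal/mol, with the methoxymethyl member the lower.

In free energy the (trimethylsilyl)methyl member shows a reaction energy of -72.8 kcal/mol, the methoxymethyl member one of -75.4 kcal/mol; the methoxymethyl member's reaction energy is the lower of the two, by 2.6 kcal/mol.

On paper, the methoxymethyl member's reaction forwards and the (trimethylsilyl)methyl member's backwards add up to an exchange, whose energy is the methoxymethyl member's reaction energy less the (trimethylsilyl)methyl member's.

The (trimethylsilyl)methyl member's reaction energy shifts by +19.3 kcal/mol between electronic energy and free energy; the methoxymethyl member's shifts by +18.9 kcal/mol; that takes the difference from -2.2 kcal/mol to -2.6 kcal/mol: a change of 0.4 kcal/mol.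

For 330 counted pairs from 305 reactions of the class, this change of the kind of energy shifts a reaction energy by 19.2 kcal/mol and the difference within a pair by 0.4 kcal/mol, median sizes; in eight pairs out of ten the difference changes by at most 0.8 kcal/mol; ranking is possible in electronic energy for 193 pairs: in free energy the ranking comes out the same in 169, opposite in none, too close to call in 24; the pairs counted for the class include this pair.

On a further pair from this class, estimate the difference in free energy by the one in electronic energy; eight times out of ten the two lie within 0.8 kcal/mol; the ranking is kept in 169 of 193 ranked pairs; a difference changes by 0.4 kcal/mol in the median, a reaction energy on its own shifts by 19.2 kcal/mol: at least twice as much; agreement between the two settings is counted; the accuracy of the harmonic treatment is a separate matter.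

In this pair the difference changes by 0.4 kcal/mol, within the rule's 0.8 kcal/mol; the methoxymethyl member stays the lower member, in electronic energy and in free energy.

How often such an estimate holds was counted on some computed cases of the class; for further cases it may hold less often.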